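`[CH3:3][OH:6].N#Cc1ccc([C:1](C2CC2)=[O:2])cc1`

The carbonyl carbon C1 of the ketone `N#Cc1ccc([C:1](=[O:2])C2CC2)cc1` carries three groups as drawn: the doubly bonded oxygen O2, a cyclopropyl group and a benzene ring, and that ring holds a cyano group para to C1. Neither C1 nor O2 bears a hydrogen. The alcohol is methanol, `[CH3:3][OH:6]`: its carbon C3 bears three hydrogens, among them H3, and its oxygen O6 bears the hydrogen H6. With labels on the reacting atoms, the reaction reads `[CH3:3][OH:6].N#Cc1ccc([C:1](C2CC2)=[O:2])cc1>>[CH2:3]=[O:6].N#Cc1ccc([C@H:1](C2CC2)[OH:2])cc1`. The step drawn here, read from left to right, is an uncatalysed transfer of two hydrogens from an alcohol to a carbonyl group. Two bonds to hydrogen break and two form. One hydrogen passes from carbon to carbon: the bond H3-C3 breaks and the bond H3-C1 forms. The other passes from oxygen to oxygen: the bond O6-H6 breaks and the bond H6-O2 forms. Of the three hydrogens on C3, H3 is the one that leaves; the remaining two stay in place. Two further bonds change their order as drawn: C3-O6 rises to a double bond, and C1-O2 drops to a single bond. The cyclopropyl group, the benzene ring and the cyano group keep all their bonds, and the first two stay attached to C1. One product is formaldehyde, `[CH2:3]=[O:6]`, in which C3 bears two hydrogens and a double bond to O6. The other is the secondary alcohol `N#Cc1ccc([C@@H:1]([OH:2])C2CC2)cc1`, in which C1 newly bears H3, O2 newly bears H6, and C1 is drawn as a stereocentre of a single configuration. Counted from the separated molecules: electronic energies, gas phase, geometries from B3LYP-D3(BJ)/def2-SVP throughout. +8.7 kcal/mol: by so much this step's barrier moves from B3LYP-D3(BJ)/def2-SVP, 25.0 kcal/mol, to ωB97M-V/def2-TZVP, 33.7 kcal/mol. The 38 steps of its class computed alike show +9.0 kcal/mol in the median for that change, eight of ten between +8.6 kcal/mol and +10.0 kcal/mol: this step lies inside that span. What to allow for on a next step of this class computed alike: 1.0 kcal/mol around the barrier at B3LYP-D3(BJ)/def2-SVP with the class's median added, as in eight of ten or more of these steps. For this step too the sum came within the allowance: 34.0 kcal/mol, 0.3 kcal/mol from its barrier at ωB97M-V/def2-TZVP.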